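`C[C:7](=[S:5])[O:2][c:3]1ccc(-c2ncco2)cc1`

C3-S5 has to be made and C3-O2 has to be broken in `C[C:7](=[S:5])[O:2][c:3]1ccc(-c2ncco2)cc1>>C[C:7]([S:5][c:3]1ccc(-c2ncco2)cc1)=[O:2]`. As drawn, from left to right, this step is a 1,3 shift of an aryl group from oxygen to sulfur in O-aryl thiono compounds. Four atoms take part in these changes: C3, O2, C7 and S5. The reactant is a thionoester of acetic acid. Its thiocarbonyl carbon, C7, carries a methyl group, a double bond to S5 and a single bond to O2. O2 has two neighbours, C7 and C3, and C3 is a carbon of a benzene ring. S5 is bonded to C7 alone, and along the chain S5, C7, O2, C3 the sulfur stands three bonds from the aryl carbon. C3 is bonded to its two ring neighbours and to O2, and it carries no hydrogen. The ring position para to C3 carries an oxazole, joined through the carbon that lies between the oxygen and the nitrogen of that ring. The oxazole is a five-membered ring of three carbons, one nitrogen and one oxygen, and its other two carbons each carry a hydrogen. The four remaining carbons of the benzene ring each carry a hydrogen as well. The product is a thioester of acetic acid in which S5 links C7 to C3 and O2 is bonded to C7 alone. O2-C7 rises to a double bond, and C7-S5 drops to a single bond. Gas phase, electronic energies, barriers from the reactant at its lowest located minimum; the geometries come from B3LYP-D3(BJ)/def2-SVP. This step's barrier reads 45.4 kcal/mol at M06-2X/def2-TZVP and 42.8 kcal/mol at ωB97M-V/def2-TZVP, a move by -2.6 kcal/mol. The median move among 253 steps of its class computed alike is -2.6 kcal/mol; the middle eight tenths reach from -2.8 kcal/mol to -2.4 kcal/mol: this step lies inside that span. Take the barrier at M06-2X/def2-TZVP of a next step computed alike and add the median of its class; the barrier at ωB97M-V/def2-TZVP should lie within 0.2 kcal/mol of that: no fewer than eight of ten counted steps lay within the allowance. This step's own barriers, 45.4 kcal/mol at M06-2X/def2-TZVP and 42.8 kcal/mol at ωB97M-V/def2-TZVP, differ by 2.6 kcal/mol; after the median is added the sum, 42.8 kcal/mol, stands 0.0 kcal/mol away, within the allowance. None of the 253 steps counted is this step.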